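In `[CH:3]#[N+:1][S-:4].C=CCOC(=O)[CH:8]=[CH2:7]>>C=CCOC(=O)[C@@H:8]1[CH:3]=[N:1][S:4][CH2:7]1`, C8 carries an ester group, C7 is an unsubstituted methylene end, and C3 bears a single hydrogen. As drawn, from left to right, this step is a 1,3-dipolar cycloaddition of a nitrile sulfide to an alkene. The left side holds two molecules. One is the parent nitrile sulfide, with a triple bond C3-N1, a positive formal charge on N1 and a negative formal charge on S4. The other is the allyl ester of acrylic acid, whose double bond C8-C7 stands next to the ester carbonyl carbon. The right side holds one molecule, a five-membered ring of C8, C3, N1, S4 and C7 that bears the allyl ester on C8. Two bonds form: C3-C8 joins the carbon end of the nitrile sulfide to the ester-bearing alkene carbon, and S4-C7 joins its sulfur end to the methylene end of the alkene. Every pair of atoms bonded on the left is still bonded on the right, and no bond breaks. C8-C7 drops to a single bond, and C3-N1, a triple bond on the left, is a double bond in the ring. The formal charges on N1 and S4 are absent from the product, which is drawn with no charge on any atom. C8 is a stereocentre in the product, drawn as a single configuration. The two reaction energies told here are taken between the separate, relaxed molecules of the two sides, as the product side's energy less the reactant side's; throughout this class two molecules become one; a single level serves throughout, B3LYP-D3(BJ)/def2-SVP in the gas phase, for geometries and harmonic frequencies too. The electronic reaction energy of this step, -44.9 kcal/mol, becomes -40.2 kcal/mol with zero-point energy: the correction amounts to +4.7 kcal/mol. Zero-point energy is what vibrations hold even at absolute zero; two molecules end as one, so free motion has turned into further vibrations, and the product side holds more zero-point energy. Over 22,029 computed steps of every class in which two molecules become one (up to 28 non-hydrogen atoms), +4.5 kcal/mol is the median correction, and from +3.4 kcal/mol to +5.6 kcal/mol lie four in five; where no class is known, add 4.5 kcal/mol to the electronic reaction energy and keep a margin of 1.1 kcal/mol. That count is mostly of cycloadditions, though, and a whole class of any kind can lie outside its margin. Counting this class alone, 792 steps give a median correction of +3.8 kcal/mol, four in five between +3.3 kcal/mol and +4.6 kcal/mol; this step lies over that range. With the class known, add 3.8 kcal/mol to a further step's electronic reaction energy to get the one with zero-point energy, with a margin of 0.8 kcal/mol, that range's farthest reach from its median; both margins are on the correction between the two kinds of energy, neither on the level's own error. On this step, by the count of molecules alone, -44.9 kcal/mol plus 4.5 kcal/mol gives -40.4 kcal/mol, 0.2 kcal/mol from the computed -40.2 kcal/mol: inside the count's margin of 1.1 kcal/mol. Worked with the class's median, -44.9 kcal/mol plus 3.8 kcal/mol comes to -41.1 kcal/mol, 0.9 kcal/mol from the computed -40.2 kcal/mol, outside the class's margin of 0.8 kcal/mol; here the coarser rule comes nearer.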